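`CC(C)(C)/[CH:5]=[CH:7]/[O:2][CH2:6]/[CH:8]=[CH:1]\C`

Let us start with the bonds. C5-C1 forms and O2-C6 breaks, and nothing else is made or cut outright. We write the reactant as `CC(C)(C)/[CH:5]=[CH:7]/[O:2][CH2:6]/[CH:8]=[CH:1]\C` and the product as `CC(C)(C)[C@H:5]([C@@H:1](C)[CH:8]=[CH2:6])[CH:7]=[O:2]`. Around those two events the drawn double bonds move over. C7-O2 rises to a double bond and C6-C8 rises to a double bond. C5-C7 drops to a single bond and C8-C1 drops to a single bond. The tert-butyl group stands on C5 and a methyl group on C1, so the new bond joins two carbons that each carry a substituent, and both become stereocentres in the product. At the transition state the reacting atoms form a ring of six atoms, and its shape is a boat.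

What do we mean when we say the barrier of this step? How high is it, and how does the figure depend on the level at which the same geometries are evaluated? Before any energy goes on the board we fix our convention: what follows is electronic energy at ωB97M-V/def2-TZVP on geometries from B3LYP-D3(BJ)/def2-SVP in the gas phase wherever nothing else is named, with each barrier counted from the reactant at its lowest located minimum.

On those terms the saddle point carries a barrier in electronic energy above the reactant at its lowest located minimum at ωB97M-V/def2-TZVP//B3LYP-D3(BJ)/def2-SVP in the gas phase that comes to 38.5 kcal/mol.

Now we keep the geometries and change only the level. Side by side, the barrier in electronic energy above the reactant at its lowest located minimum in the gas phase, always with the saddle point and the minima on both sides as optimised at B3LYP-D3(BJ)/def2-SVP, comes to 31.5 kcal/mol at B3LYP-D3(BJ)/def2-SVP, 39.8 kcal/mol at M06-2X/6-31G(d), 36.5 kcal/mol at ωB97X-D/6-311+G(d,p), 39.2 kcal/mol at ωB97X-D/def2-SVP and 38.5 kcal/mol at ωB97M-V/def2-TZVP.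

Next we take each one against the level of the geometry itself. Going from B3LYP-D3(BJ)/def2-SVP to M06-2X/6-31G(d)//B3LYP-D3(BJ)/def2-SVP, in electronic energy in the gas phase, raises the barrier, counted from the reactant at its lowest located minimum, by 8.3 kcal/mol. Going from B3LYP-D3(BJ)/def2-SVP to ωB97X-D/def2-SVP//B3LYP-D3(BJ)/def2-SVP, in electronic energy in the gas phase, raises the barrier, counted from the reactant at its lowest located minimum, by 7.7 kcal/mol. With the other basis set, going from B3LYP-D3(BJ)/def2-SVP to ωB97X-D/6-311+G(d,p)//B3LYP-D3(BJ)/def2-SVP, in electronic energy in the gas phase, raises the barrier, counted from the reactant at its lowest located minimum, by 4.9 kcal/mol.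

What does a surrounding medium do to the same saddle point? For toluene, going from the gas phase to a conductor-like polarizable continuum model of toluene at B3LYP-D3(BJ)/def2-SVP, in electronic energy, moves the barrier, counted from the reactant at its lowest located minimum, by 0.9 kcal/mol, which counts as about the same. Going from the gas phase to the SMD (solvation model based on density) continuum model of toluene at B3LYP-D3(BJ)/def2-SVP, in electronic energy, moves the barrier, counted from the reactant at its lowest located minimum, by 0.1 kcal/mol, which counts as about the same. Turning to acetonitrile, going from the gas phase to a conductor-like polarizable continuum model of acetonitrile at B3LYP-D3(BJ)/def2-SVP, in electronic energy, lowers the barrier, counted from the reactant at its lowest located minimum, by 1.8 kcal/mol. Going from the gas phase to the SMD (solvation model based on density) continuum model of acetonitrile at B3LYP-D3(BJ)/def2-SVP, in electronic energy, moves the barrier, counted from the reactant at its lowest located minimum, by 0.9 kcal/mol, which counts as about the same.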